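What could the forecaster see? It saw the structures, the bonds that change, the level and the medium, and it saw no number of the calculation. The reaction as drawn is `c1coc(-c2cc[n:4]cc2)c1.C[C:5](=[O:6])[O:1][OH:7]>>c1coc(-c2cc[n+:4]([O-:7])cc2)c1.C[C:5]([OH:6])=[O:1]`. As drawn, from left to right, this step is an oxidation of a pyridine at nitrogen to its N-oxide by a peracid. Partner A is `c1coc(-c2cc[n:4]cc2)c1`, which bears N4, and partner B is `C[C:5](=[O:6])[O:1][OH:7]`, which bears O1, H7, C5, O6 and O7.

What can be read off the drawing? N4 is the nitrogen of a six-membered ring, and a five-membered ring containing oxygen stands on the ring carbon opposite N4. In partner B, O7 carries H7 and is bonded to O1. O1 is bonded to C5, and C5 has a double bond to O6. N4-O7 and H7-O6 form, while O7-H7 and O7-O1 break. O1-C5 rises to a double bond and C5-O6 drops to a single bond.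

The forecaster pictured the lone pair of N4 attacking O7 along the axis of the O7-O1 bond. It reasoned that H7 would slide across to O6 within partner B. The forecaster reasoned that a weak O7-O1 bond and a good nucleophile at N4 should keep the barrier down. It expected N4-O7 to be on its way at the saddle point but not short. It expected H7 to stay closer to O7 than to O6. The forecaster reasoned that a weakened O7-O1 bond and real covalent character in N4-O7 would speak against an early saddle point. It reasoned that the unfinished proton transfer would speak against a late one. It expected a saddle point midway along the path.

What has to be known first is the height of the climb, and for that the terms must be fixed. Barriers are counted from the complex of the two partners; unless something else is named they are given in enthalpy, in the gas phase, at ωB97M-V/def2-TZVP//B3LYP-D3(BJ)/def2-SVP. The step as a whole comes out at a reaction energy of -26.6 kcal/mol in enthalpy between the minima at the two ends of the path at ωB97M-V/def2-TZVP//B3LYP-D3(BJ)/def2-SVP in the gas phase. For the climb itself, the calculation gives a barrier of 29.6 kcal/mol in enthalpy above the complex of the two partners at ωB97M-V/def2-TZVP//B3LYP-D3(BJ)/def2-SVP in the gas phase. The blind forecast of 16.0 kcal/mol for the barrier in enthalpy above the complex of the two partners at ωB97M-V/def2-TZVP//B3LYP-D3(BJ)/def2-SVP in the gas phase was 13.6 kcal/mol too low.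

Is there a true saddle point between the two ends? The optimised structure has a single imaginary frequency of 399i cm-1, and the path has a single stage.

How close has O7 come to N4? The computed structures place an N4-O7 distance of 1.29 Å at the product end of the path beside an N4-O7 distance of 1.81 Å at the transition state. The forecast of 1.95 Å for N4-O7 was 0.14 Å too long, which counts as a hit.

And how close is H7 to O6? The computed geometry pairs an H7-O6 distance of 1.01 Å at the product end of the path with an H7-O6 distance of 1.60 Å at the transition state. The forecast of 1.45 Å for H7-O6 was 0.15 Å too short.

What of the two bonds that must break? O7-H7 has an O7-H7 distance of 1.01 Å at the reactant end of the path and an O7-H7 distance of 1.01 Å at the transition state. O7-O1 runs from an O7-O1 distance of 1.43 Å at the reactant end of the path to an O7-O1 distance of 1.89 Å at the transition state.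

Which bonds stretch in the imaginary mode? O7-O1 makes up 48% of the stretching of the four forming and breaking bonds in the imaginary mode, and N4-O7 makes up 44% of the stretching of the four forming and breaking bonds in the imaginary mode. For the two bonds to H7, H7-O6 makes up 6% of the stretching of the four forming and breaking bonds in the imaginary mode, and O7-H7 makes up 1% of the stretching of the four forming and breaking bonds in the imaginary mode.

Lengths need a second measure beside them, and that measure must be defined. The charges are IAO charges and the bond orders are of Wiberg's kind, in the IAO basis, at B3LYP-D3(BJ)/def2-SVP.

Where does the charge go on the way up? Partner A has given up 0.44 e of charge at the transition state, and partner B has taken up 0.44 e of charge at the transition state. At the attacking atom, the path starts from N4 with a charge of -0.25 e at the reactant end of the path and arrives at N4 with a charge of -0.04 e at the transition state. On the other side, the calculation sets O1 with a charge of -0.18 e at the reactant end of the path beside O1 with a charge of -0.39 e at the transition state.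

How far has each bond come by the saddle point? N4-O7 has covered 37% of the way to its product bond order, and H7-O6 has covered 24% of the way to its product bond order. O7-H7 has covered 1% of the way to its product bond order, and O7-O1 has covered 54% of the way to its product bond order. The four forming and breaking bonds have made 29% of their change in bond order on average. The blind forecast that the transition state would be central does not hold: the saddle point is early.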